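`C[C@:2]12NC[N@H+:1]1[CH-:4]2`

A methyl group sits on C2, a hydrogen and a positive charge on N1, and a hydrogen and a negative charge on C4: `C[C@:2]12NC[N@H+:1]1[CH-:4]2>>C[C:2]1=[CH:4][NH:1]CN1`. A carbon-nitrogen bond breaks and a carbon-carbon single bond becomes a double bond: this pattern the step shares with the other members of its class, steps that start from one molecule, all from a public data set, all recomputed at one level. For the class it counts which bonds change and which of them share an atom, nothing else in the molecule; no member has more than 10 non-hydrogen atoms. The starting molecule is neutral overall, a bicycle of two rings that share the N1-C2 bond. C2, N1 and C4 make up a three-membered ring, so C4 is bonded to both C2 and N1. The four-membered ring runs from C2 through an unlabelled nitrogen with its hydrogen, then through a methylene carbon, and back to N1. The two charges stand on neighbouring ring atoms, and N1 has four bonds, to C2, C4, the methylene carbon and its hydrogen. C2 also carries four bonds: to N1, C4, the methyl carbon and the unlabelled nitrogen. N1-C2 breaks, and with the shared bond gone the bicycle opens to one five-membered ring: C2, C4, N1, the methylene carbon and the unlabelled nitrogen. C2-C4 rises to a double bond inside that ring. N1 ends as a neutral ring nitrogen with three bonds, C4 as a neutral alkene carbon with its hydrogen, and C2 as the alkene carbon bearing the methyl group. The two barriers are taken from the minimum at the reactant end of the path; one level serves throughout, B3LYP-D3(BJ)/def2-SVP in the gas phase, for geometries and harmonic frequencies too; in this class one molecule passes through the saddle point. The zero-point energy is the vibrational energy left at absolute zero; the saddle point's share less the starting point's is added to the electronic barrier. This step has an electronic barrier of 5.8 kcal/mol; with zero-point energy it stands at 4.6 kcal/mol: a correction of -1.2 kcal/mol. In the 74 steps counted for this class the median correction is -1.1 kcal/mol, four in five from -1.4 kcal/mol to -0.7 kcal/mol; this step's correction lies inside that range. On a further step of the class take 1.1 kcal/mol off the electronic barrier and keep a margin of 0.4 kcal/mol: that held in at least four of five counted steps. On this step the rule predicts 4.7 kcal/mol, the calculation finds 4.6 kcal/mol, 0.1 kcal/mol away, inside the margin.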